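I start with what is drawn. The diene is `C[C:9]1=[CH:6][CH:5]=[CH:8]C1`, a five-membered ring with a methyl group on C9, one end of the diene. The other end, C8, bears only hydrogen. The partner is `[CH2:1]=[CH:4][N+](=O)[O-]`, with the nitro group on C4 and a plain methylene end at C1. C9-C4 forms and C8-C1 forms. In the product C9 is bonded to four carbons, and C4 next to it still carries the nitro group. C6-C5 rises to a double bond, while C9-C6, C5-C8 and C1-C4 drop to single bonds. The reacting atoms make a ring of six at the transition state, and the path is endo.

What would one say from the structures alone? The forecaster reasoned that the nitro group makes the alkene strongly reactive toward a diene. It reasoned that the methyl group helps electronically, but that it should also cost something at the carbon that becomes quaternary. The forecaster thought that the ring fixes the diene ends in the reactive arrangement, so the barrier should be low. For the reaction energy, the forecaster argued that two pi bonds turn into two sigma bonds, which should release much energy.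

Now I need numbers, and I fix the convention: energies are given in electronic energy at ωB97M-V/def2-TZVP//B3LYP-D3(BJ)/def2-SVP in the gas phase, unless something else is named, and a barrier is counted from the separated molecules. For this saddle point I get a barrier in electronic energy above the separated molecules at ωB97M-V/def2-TZVP//B3LYP-D3(BJ)/def2-SVP in the gas phase that comes to 8.3 kcal/mol. On the height, the blind forecast of 11.0 kcal/mol for the barrier in electronic energy above the separated molecules at ωB97M-V/def2-TZVP//B3LYP-D3(BJ)/def2-SVP in the gas phase lies 2.7 kcal/mol over the calculated value. The two sides of the reaction are separated by a -34.2 kcal/mol reaction energy in electronic energy between the separate, relaxed molecules of the two sides at ωB97M-V/def2-TZVP//B3LYP-D3(BJ)/def2-SVP in the gas phase. The blind forecast of -33.0 kcal/mol for the reaction energy in electronic energy between the separate, relaxed molecules of the two sides at ωB97M-V/def2-TZVP//B3LYP-D3(BJ)/def2-SVP in the gas phase lies 1.2 kcal/mol over the calculated value and counts as a hit.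

Next, the starting point of the count. From where else can I count? The other starting point yields a barrier in electronic energy above the complex of the two partners at ωB97M-V/def2-TZVP//B3LYP-D3(BJ)/def2-SVP in the gas phase that comes to 13.8 kcal/mol.

Then the level of theory, same geometries throughout: on the geometries optimised at B3LYP-D3(BJ)/def2-SVP, the saddle point's and those of the minima on both sides, the barrier in electronic energy above the separated molecules in the gas phase comes to 1.6 kcal/mol at B3LYP-D3(BJ)/def2-SVP, 4.6 kcal/mol at M06-2X/6-311+G(d,p), 3.4 kcal/mol at M06-2X/6-31G(d), -0.6 kcal/mol at PBE0-D3(BJ)/def2-SVP and 8.3 kcal/mol at ωB97M-V/def2-TZVP. I take the shifts one at a time. To begin, in electronic energy in the gas phase, the change from B3LYP-D3(BJ)/def2-SVP to M06-2X/6-311+G(d,p)//B3LYP-D3(BJ)/def2-SVP raises the barrier, counted from the separated molecules, by 3.0 kcal/mol. With the other basis, in electronic energy in the gas phase, the change from B3LYP-D3(BJ)/def2-SVP to M06-2X/6-31G(d)//B3LYP-D3(BJ)/def2-SVP raises the barrier, counted from the separated molecules, by 1.8 kcal/mol. And finally, in electronic energy in the gas phase, the change from B3LYP-D3(BJ)/def2-SVP to PBE0-D3(BJ)/def2-SVP//B3LYP-D3(BJ)/def2-SVP lowers the barrier, counted from the separated molecules, by 2.2 kcal/mol.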